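In `Cc1ccc([N:7]=[N+:9]=[N-:2])cc1.CO[C:3]#[CH:4]>>CO[c:3]1[n:2][n:9][n:7](-c2ccc(C)cc2)[cH:4]1`, which bonds have to be made, and which broken? Follow the labels and you find two new bonds, N7-C4 and N2-C3, and nothing drawn as broken outright. Which atoms pair up? C4, the carbon that carries the hydrogen, meets N7, the nitrogen that carries the methylphenyl ring. C3, the carbon that carries the methoxy group, meets the end nitrogen N2. On the left, N9 stands between N7 and N2, and a triple bond joins the two carbons. On the right, those five atoms make up a five-membered ring. As drawn, from left to right, this step is a 1,3-dipolar cycloaddition of an azide to an alkyne.

Where does the geometry come from? The saddle point and the minima on both sides were optimised at B3LYP-D3(BJ)/def2-SVP, and every other level you meet in this case is a single point on those geometries. What should you ask now? How high is the barrier at each level, and what reaction energy does each level give?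

One convention to start with: unless something else is named, an energy here is an electronic energy at B3LYP-D3(BJ)/def2-SVP in the gas phase and a barrier is counted from the separated molecules. For the saddle point as optimised, you get a barrier of 15.6 kcal/mol above the separated molecules, in electronic energy at B3LYP-D3(BJ)/def2-SVP in the gas phase. Now take the single points on the same structures, one basis set after the other. The calculation gives a barrier of 20.3 kcal/mol above the separated molecules, in electronic energy at M06-2X/6-31G(d)//B3LYP-D3(BJ)/def2-SVP in the gas phase. Next you have a barrier of 22.5 kcal/mol above the separated molecules, in electronic energy at M06-2X/6-311+G(d,p)//B3LYP-D3(BJ)/def2-SVP in the gas phase.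

What about the two ends of the step? Here you begin with a -79.2 kcal/mol reaction energy between the separate, relaxed molecules of the two sides, in electronic energy at B3LYP-D3(BJ)/def2-SVP in the gas phase. The single points, in the same order, start with a -85.0 kcal/mol reaction energy between the separate, relaxed molecules of the two sides, in electronic energy at M06-2X/6-31G(d)//B3LYP-D3(BJ)/def2-SVP in the gas phase. Then you come to a -78.5 kcal/mol reaction energy between the separate, relaxed molecules of the two sides, in electronic energy at M06-2X/6-311+G(d,p)//B3LYP-D3(BJ)/def2-SVP in the gas phase.

Back to the saddle point: how big is each shift against the level of the geometry? Keep the same order of levels, and you have this for the barrier: going from B3LYP-D3(BJ)/def2-SVP to M06-2X/6-31G(d)//B3LYP-D3(BJ)/def2-SVP, in electronic energy in the gas phase, raises the barrier, counted from the separated molecules, by 4.7 kcal/mol. And for the remaining level, going from B3LYP-D3(BJ)/def2-SVP to M06-2X/6-311+G(d,p)//B3LYP-D3(BJ)/def2-SVP, in electronic energy in the gas phase, raises the barrier, counted from the separated molecules, by 6.9 kcal/mol.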